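`CC/[CH:9]=[N+:5](/C)[O-:7].N#CC[CH:8]=[CH2:4]`

Which bonds have to be made and which broken? C9-C4 and O7-C8 are the two to be made, in the reaction `CC/[CH:9]=[N+:5](/C)[O-:7].N#CC[CH:8]=[CH2:4]>>CC[C@@H:9]1[N:5](C)[O:7][C@@H:8](CC#N)[CH2:4]1`.

The step drawn here, read from left to right, is a 1,3-dipolar cycloaddition of a nitrone to an alkene.

What does each molecule bring to these bonds? The nitrone carries one hydrogen and an ethyl group on C9, which is double-bonded to N5. N5 bears a methyl group and a formal positive charge, and O7, joined to N5, bears a formal negative charge. The alkene has a methylene end, C4, double-bonded to C8, and C8 carries one hydrogen and a cyanomethyl group.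

Which atoms meet, and what does that do to the drawn double bonds? C9 bonds to C4 and O7 bonds to C8, in the same step, and no bond breaks. C9-N5 drops to a single bond, and C4-C8 drops to a single bond.

What shape do the reacting atoms take at the saddle point? They form a ring of five atoms, and the shape is endo, with the cyanomethyl group as the reference group.

What is new in the product, `CC[C@H:9]1[CH2:4][C@H:8](CC#N)[O:7][N:5]1C`? It has a five-membered ring, closed by the two new bonds, and it carries no formal charges. C9 bears the ethyl group and C8 the cyanomethyl group, and each of these two carbons is a stereocentre as drawn.

One level throughout, B3LYP-D3(BJ)/def2-SVP, geometries and harmonic frequencies included; 298.15 K, ideal gases at 1 atm each; in this class two molecules meet at the saddle point; each barrier is taken from the separated molecules. To reach a free energy of activation the electronic barrier is corrected for zero-point energy, for thermal enthalpy and, through minus the temperature times its change, for entropy. The electronic barrier of this step, 6.7 kcal/mol, becomes 21.3 kcal/mol in free energy: the correction amounts to +14.6 kcal/mol. Two molecules become one unit at the saddle point, so free motion turns into vibration: the entropy term alone comes to +13.8 kcal/mol. Among 318 steps of this class the correction runs from +13.6 kcal/mol to +15.5 kcal/mol in four cases of five, with +14.6 kcal/mol as its median; the step told here lies inside that range. A margin of 1.0 kcal/mol around the electronic barrier plus 14.6 kcal/mol took in at least four in five of these steps: keep it for a further step. For this step the sum is 21.3 kcal/mol, the computed barrier 21.3 kcal/mol: a gap of 0.0 kcal/mol, inside the margin.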